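Which groups sit on the reacting atoms of `C/[N:8]=[N+:6](\C)[N-:4]C(=O)C(F)(F)F.CO/[CH:7]=[CH:9]/C>>CO[C@H:7]1[N:4](C(=O)C(F)(F)F)[N:6](C)[N:8](C)[C@@H:9]1C`? The step drawn here, read from left to right, is a 1,3-dipolar cycloaddition of an azimine to an alkene.

What does the azimine `C/[N:8]=[N+:6](\C)[N-:4]C(=O)C(F)(F)F` carry? Its chain of three nitrogen atoms runs N8, N6, N4. N8 bears a methyl group and is joined to N6 by a double bond. N6, the middle atom, bears another methyl group and a formal positive charge. N4 bears a formal negative charge and a trifluoroacetyl group: the carbonyl carbon stands directly on N4, and the trifluoromethyl group stands on that carbonyl carbon.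

What does the alkene `C/[CH:9]=[CH:7]/OC` carry? C7 and C9 are joined by a double bond, and each bears one hydrogen. C7 also bears a methoxy group, attached through its oxygen, and C9 bears a methyl group.

Which end of the azimine meets which end of the alkene? The labels pair N8 with C9 and N4 with C7. N8-C9 forms and N4-C7 forms, so the nitrogen with the methyl group binds the carbon with the methyl group, and the nitrogen with the trifluoroacetyl group binds the carbon with the methoxy group.

What becomes of the double bonds? C7-C9 drops to a single bond, and N8-N6 drops to a single bond.

What is new in `CO[C@@H:7]1[C@@H:9](C)[N:8](C)[N:6](C)[N:4]1C(=O)C(F)(F)F`? The two new bonds close a five-membered ring of three nitrogen atoms and two carbon atoms, and the formal charges are gone. C7 and C9 are now stereocentres, and each of the three nitrogen atoms now has three single bonds.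

Gas phase, electronic energies, barriers from the separated molecules; the geometries come from B3LYP-D3(BJ)/def2-SVP. The path computed for this step runs through the endo saddle point. Endo and exo go by the alkene's methyl group here, and not by its ether group. The barrier of this step: 6.2 kcal/mol at B3LYP-D3(BJ)/def2-SVP; 12.6 kcal/mol at B3LYP-D3(BJ)/def2-TZVP; the move, +6.4 kcal/mol. Over 162 steps of the class, computed alike, that change has a median of +6.4 kcal/mol; its middle eight tenths run from +4.5 kcal/mol to +7.8 kcal/mol: this step lies inside that span. What to allow for on a next step of this class computed alike: 1.9 kcal/mol around the barrier at B3LYP-D3(BJ)/def2-SVP with the class's median added, as in eight of ten or more of these steps. For this step too the sum came within the allowance: 12.6 kcal/mol, 0.0 kcal/mol from its barrier at B3LYP-D3(BJ)/def2-TZVP; with nothing added the two barriers lie 6.4 kcal/mol apart; this step is itself among the 162 steps counted.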